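In `[cH:8]1[cH:3][n:2][n:6][cH:7][n:11]1.COC(=O)[C:4](OC(C)=O)=[CH2:9]>>COC(=O)[C@:4]1(OC(C)=O)[C@@H:3]2[CH:8]=[N:11][C@@H:7]([N:6]=[N:2]2)[CH2:9]1`, the new bonds to be made are C3-C4 and C7-C9. As drawn, from left to right, this step is a Diels-Alder reaction of an azine with an alkene or allene. The azine is a triazine, `[cH:8]1[cH:3][n:2][n:6][cH:7][n:11]1`, a six-membered ring of three carbon and three nitrogen atoms in which each carbon carries one hydrogen. The alkene is `[CH2:9]=[C:4](OC(C)=O)C(=O)OC`. Its C4 end bears two groups, the methyl ester group, bound through its carbonyl carbon, and the acetoxy group, bound through oxygen, and the new bond C3-C4 joins this substituted end to the ring. Its other end, C9, is a methylene end with two hydrogens, and the new bond C7-C9 joins it to the ring. The product is one bicyclic molecule, `COC(=O)[C@@:4]1(OC(C)=O)[CH2:9][C@H:7]2[N:11]=[CH:8][C@@H:3]1[N:2]=[N:6]2`, in which two bridgehead carbons are linked by three bridges of two atoms each. Its bridgeheads are C3 and C7, and it is drawn with a defined configuration at C3, C4 and C7. C4 now has four bonds to non-hydrogen atoms. No connection between atoms breaks on the way across the drawing, and the remaining changes are changes of bond order. C4-C9 drops to a single bond. In the ring, C3-N2, C8-C3, N6-C7 and C7-N11 each drop to a single bond. N2-N6 rises to a double bond, and C8-N11 rises to a double bond. Throughout this class two molecules become one; the geometries, the harmonic frequencies and the energies all come from one level, B3LYP-D3(BJ)/def2-SVP in the gas phase; each reaction energy is the difference between the separate, relaxed molecules of the two sides: what the product side has, less what the reactant side has; free energies are for ideal gases at 298.15 K, each species at 1 atm. This step has an electronic reaction energy of -15.9 kcal/mol; in free energy it stands at 2.3 kcal/mol: a correction of +18.2 kcal/mol. The entropy term alone comes to +15.5 kcal/mol: the product is one molecule where two moved and turned freely, and that motion is now vibration; beside the entropy term stands +2.7 kcal/mol of zero-point energy and thermal enthalpy. Over 22,021 computed steps of every class in which two molecules become one (up to 28 non-hydrogen atoms), +18.1 kcal/mol is the median correction, and from +16.1 kcal/mol to +19.7 kcal/mol lie four in five; without a class to go by, the estimate is the electronic reaction energy plus 18.1 kcal/mol, give or take 2.0 kcal/mol. That margin comes from the classes counted, most of them cycloadditions, and does not hold for every class: many steps that join two molecules add only about 15 kcal/mol. Counting this class alone, 586 steps give a median correction of +18.7 kcal/mol, four in five between +17.4 kcal/mol and +20.2 kcal/mol; this step's own correction lies inside that range. The finer rule puts the reaction energy in free energy of a further step of the class at its electronic reaction energy plus 18.7 kcal/mol, margin 1.5 kcal/mol, as far as that range reaches from the median; a margin here is on the correction alone, not on the reaction energy's own accuracy. This step by the coarser rule: 2.2 kcal/mol, against 2.3 kcal/mol from the calculation, a gap of 0.1 kcal/mol, inside that rule's margin of 2.0 kcal/mol. By the class's rule the estimate is -15.9 kcal/mol plus 18.7 kcal/mol, or 2.8 kcal/mol: a gap of 0.5 kcal/mol to the computed 2.3 kcal/mol, inside that rule's margin of 1.5 kcal/mol; here the coarser rule comes nearer. For steps of this kind the more reliable ωB97M-V/def2-TZVP puts the electronic reaction energy about 4 kcal/mol lower than B3LYP-D3(BJ)/def2-SVP does, which would make it about -20 kcal/mol for this step. In free energy that makes about -2 kcal/mol, which is downhill, not uphill.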